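At the reactant end of the path stand the two partners, and the reaction as drawn is `CC(C)/[CH:4]=[S+:1]/[O-:2].Fc1cc(F)cc([C:9]#[CH:3])c1>>CC(C)[C@H:4]1[S:1][O:2][CH:3]=[C:9]1c1cc(F)cc(F)c1`. The step drawn here, read from left to right, is a 1,3-dipolar cycloaddition of a sulfine (a thiocarbonyl oxide) to an alkyne.

One partner, `CC(C)/[CH:4]=[S+:1]/[O-:2]`, holds the three-atom unit C4, S1, O2. C4 carries an isopropyl group and one hydrogen and is joined by a double bond to S1, and S1 in turn carries O2. The formal charges lie on this unit: positive on S1, negative on O2. The other partner, `[CH:3]#[C:9]c1cc(F)cc(F)c1`, is a terminal alkyne. C3 carries the one hydrogen, and C9 carries an aromatic ring with two fluorine atoms, both meta to the alkyne.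

Read across the arrow, the drawing fixes what has to change. Two bonds form, C4-C9 and O2-C3. The drawn product holds a five-membered ring, running S1, O2, C3, C9, C4 and back to S1. C4-S1 drops to a single bond. C9-C3, a triple bond on the left, is a double bond on the right. C4 keeps its isopropyl group and its hydrogen, C9 keeps the aromatic ring, and C3 keeps its hydrogen.

What the drawing leaves open can be put as questions. Where along the path does the transition state lie? How high does it stand? How many stages does the path have? And do the two new bonds change together or one after the other?

Bond orders and energies are needed from here on. Bond orders are Wiberg bond orders in the IAO basis. Energies are given in electronic energy at B3LYP-D3(BJ)/def2-SVP in the gas phase, unless something else is named, and a barrier is counted from the complex of the two partners.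

The part of the path to follow is the stretch in which the bonds change, and the two contacts to watch along it are the pair that the drawing marks as new: C4 with C9, and O2 with C3. A point on the climb gives both distances with their bond orders. At 26% of the stretch of the path in which the bonds change the electronic energy at B3LYP-D3(BJ)/def2-SVP in the gas phase is 15.8 kcal/mol above the complex of the two partners, with C4-C9 at 2.51 Å (bond order 0.16), O2-C3 at 2.07 Å (0.26).

The next place to look is the crest of the climb, the saddle point itself. The transition state comes at 36% of the stretch of the path in which the bonds change. Judged by how far the bond changes have come, the transition state is early. Its height comes out as a barrier of 17.3 kcal/mol in electronic energy above the complex of the two partners at B3LYP-D3(BJ)/def2-SVP in the gas phase. That geometry also carries a barrier of 25.9 kcal/mol in electronic energy above the complex of the two partners at ωB97M-V/def2-TZVP//B3LYP-D3(BJ)/def2-SVP in the gas phase.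

How many stages lie along this path? The path has a single stage.

That leaves the two new bonds, each followed across its own change from start to finish. C4-C9 reaches half of its change at 53% of the stretch of the path in which the bonds change, and O2-C3 reaches half of its change at 44% of that stretch.

Past the saddle point, the same pair of contacts is worth a second look, along with the sign of the energy. At 74% of the stretch of the path in which the bonds change the electronic energy at B3LYP-D3(BJ)/def2-SVP in the gas phase is 14.5 kcal/mol below the complex of the two partners, with C4-C9 at 1.96 Å (bond order 0.76), O2-C3 at 1.44 Å (0.99). The point at 74% of that stretch is not the path's end: its energy stands 44.0 kcal/mol above the minimum at the product end of the path. Across the whole path the calculation finds a -58.5 kcal/mol reaction energy in electronic energy between the minima at the two ends of the path at B3LYP-D3(BJ)/def2-SVP in the gas phase. A basis as small as def2-SVP describes oxidised sulfur poorly. On the same geometries the more reliable ωB97M-V/def2-TZVP gives this step a reaction energy of -47.8 kcal/mol.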